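Which bonds change in this step, and how high is its barrier?

Start with the groups on the reacting atoms, all of them readable from the drawing: `CC(=O)[N-:1][N+:9](C)=[CH2:7].CCC[CH:2]=[CH2:6]>>CCC[C@H:2]1[CH2:7][N:9](C)[N:1](C(C)=O)[CH2:6]1`. As drawn, from left to right, this step is a 1,3-dipolar cycloaddition of an azomethine imine to an alkene.

In the azomethine imine `[CH2:7]=[N+:9](C)[N-:1]C(C)=O`, the reacting atoms form the chain C7, N9, N1. C7 is a methylene end, carrying two hydrogens and joined to N9 by a double bond. N9 is the middle atom; it bears a methyl group and the formal positive charge. N1 bears an acetyl group and the formal negative charge. The alkene `[CH2:6]=[CH:2]CCC` is terminal: C6 is a methylene end, and C2, doubly bonded to it, bears one hydrogen and a propyl chain.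

Two bonds form in this step: C7-C2 joins the methylene end of the azomethine imine to the propyl-bearing alkene carbon, and N1-C6 joins the acetyl-bearing nitrogen to the methylene end of the alkene. C7-N9 drops to a single bond, and C2-C6 drops to a single bond. The product `CCC[C@H:2]1[CH2:7][N:9](C)[N:1](C(C)=O)[CH2:6]1` holds a new five-membered ring of C2, C7, N9, N1 and C6, with both formal charges gone; C2 is now a stereocentre, and N9 and N1 are neutral ring nitrogens, each bonded to three atoms.

Measured from the separated molecules, the two barriers share one level, B3LYP-D3(BJ)/def2-SVP, which also gave geometries and harmonic frequencies; each gas counts as ideal, 1 atm, 298.15 K; in this class two molecules meet at the saddle point. To reach a free energy of activation the electronic barrier is corrected for zero-point energy, for thermal enthalpy and, through minus the temperature times its change, for entropy. The electronic barrier of this step, 7.3 kcal/mol, becomes 21.5 kcal/mol in free energy: the correction amounts to +14.2 kcal/mol. Taken alone the entropy term amounts to +13.4 kcal/mol; joining two freely moving molecules into one unit at the saddle point trades translation and rotation for vibration. Among 101 steps of this class the correction runs from +13.8 kcal/mol to +15.4 kcal/mol in four cases of five, with +14.6 kcal/mol as its median; the step told here lies inside that range. A margin of 0.8 kcal/mol around the electronic barrier plus 14.6 kcal/mol took in at least four in five of these steps: keep it for a further step. On this step the rule predicts 21.9 kcal/mol, the calculation finds 21.5 kcal/mol, 0.4 kcal/mol away, inside the margin.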